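Two molecules stand on the left. In `C=CC[N:1]=[N+:4]=[N-:7]` the nitrogen N1 carries a methylene group linked to a carbon-carbon double bond, N4 bears the formal positive charge, and N7 at the other end of the chain bears the formal negative one. In `COC(=O)C[C:5]#[CH:3]` the triple bond joins C3, which bears a hydrogen, to C5, which bears a methylene group linked to the ester group. The whole step reads `C=CC[N:1]=[N+:4]=[N-:7].COC(=O)C[C:5]#[CH:3]>>C=CC[n:1]1[n:4][n:7][cH:3][c:5]1CC(=O)OC`.

As drawn, from left to right, this step is a 1,3-dipolar cycloaddition of an azide to an alkyne.

Two new bonds form, N1-C5 and N7-C3. The product `C=CCn1nncc1CC(=O)OC` holds a five-membered ring of three nitrogen atoms and two carbon atoms.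

How high is the barrier on the way to that ring? The setting, unless another is named: electronic energy, ωB97M-V/def2-TZVP//B3LYP-D3(BJ)/def2-SVP, the gas phase, with a barrier measured from the separated molecules. The calculation finds a barrier that comes to 16.5 kcal/mol in electronic energy above the separated molecules at ωB97M-V/def2-TZVP//B3LYP-D3(BJ)/def2-SVP in the gas phase.

From where else can the count start? The two molecules also form a complex, the minimum at the reactant end of the path. That same saddle point has a barrier that comes to 23.4 kcal/mol in electronic energy above the complex of the two partners at ωB97M-V/def2-TZVP//B3LYP-D3(BJ)/def2-SVP in the gas phase. The gap between the two zeros has a value of its own at the level used to optimise the geometries. Counted from the complex of the two partners the barrier in electronic energy at B3LYP-D3(BJ)/def2-SVP in the gas phase is 9.4 kcal/mol higher than counted from the separated molecules. Keep basis-set superposition in mind: with a double-zeta basis, partners that sit close use each other's basis functions, so the complex and the saddle point both come out a few kcal/mol too low relative to the separated molecules.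

What becomes of the barrier when the geometries stay and the level of theory changes? On the geometries optimised at B3LYP-D3(BJ)/def2-SVP, the saddle point's and those of the minima on both sides, the barrier in electronic energy above the separated molecules in the gas phase comes to 9.3 kcal/mol at B3LYP-D3(BJ)/def2-SVP, 17.6 kcal/mol at B3LYP/6-31G(d), 8.3 kcal/mol at B3LYP-D3(BJ)/6-31G(d), 19.1 kcal/mol at M06-2X/def2-TZVP and 16.5 kcal/mol at ωB97M-V/def2-TZVP. Each of these values also has its own distance from the level of the geometries. From B3LYP-D3(BJ)/def2-SVP to B3LYP/6-31G(d)//B3LYP-D3(BJ)/def2-SVP the barrier, counted from the separated molecules, rises by 8.3 kcal/mol; both barriers are in electronic energy in the gas phase. Next, from B3LYP-D3(BJ)/def2-SVP to B3LYP-D3(BJ)/6-31G(d)//B3LYP-D3(BJ)/def2-SVP the barrier, counted from the separated molecules, moves by 1.0 kcal/mol: the two values count as about the same; both barriers are in electronic energy in the gas phase. The third comparison is this one: from B3LYP-D3(BJ)/def2-SVP to M06-2X/def2-TZVP//B3LYP-D3(BJ)/def2-SVP the barrier, counted from the separated molecules, rises by 9.8 kcal/mol; both barriers are in electronic energy in the gas phase.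

What does a continuum around the molecules do to the count? Two solvents appear here, each with two models. The barrier, counted from the separated molecules, rises by 3.6 kcal/mol on the way from the gas phase into a conductor-like polarizable continuum model of acetonitrile, at B3LYP-D3(BJ)/def2-SVP, in electronic energy. With the second model of that solvent, the barrier, counted from the separated molecules, rises by 2.1 kcal/mol on the way from the gas phase into the SMD (solvation model based on density) continuum model of acetonitrile, at B3LYP-D3(BJ)/def2-SVP, in electronic energy. The other solvent comes next, and the barrier, counted from the separated molecules, rises by 2.0 kcal/mol on the way from the gas phase into a conductor-like polarizable continuum model of toluene, at B3LYP-D3(BJ)/def2-SVP, in electronic energy. With its second model, the barrier, counted from the separated molecules, moves by 0.4 kcal/mol on the way from the gas phase into the SMD (solvation model based on density) continuum model of toluene, at B3LYP-D3(BJ)/def2-SVP, in electronic energy: the two values count as about the same.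

Where does the step lead once the ring has closed?

The path has a reaction energy that comes to -69.4 kcal/mol in electronic energy between the minima at the two ends of the path at B3LYP-D3(BJ)/def2-SVP in the gas phase.

The step has a reaction energy that comes to -71.0 kcal/mol in electronic energy between the minima at the two ends of the path at ωB97M-V/def2-TZVP//B3LYP-D3(BJ)/def2-SVP in the gas phase.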